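Let me start with the two bonds at stake in `CC(=O)/[C:2](=[CH:1]/[CH-:8][N+:9](C)=[CH2:6])[CH3:3]>>CC(=O)[C:2](/[CH:1]=[CH:8]\[N:9](C)[CH3:6])=[CH2:3]`: H3-C6 has to form and H3-C3 has to break. Which atom travels in this step? H3, from C3 at one end of a chain to C6 at the other. Count along that chain from C3: C2, C1, C8, N9 and C6 make six atoms in all.

Take the left side with me. C3 is a methyl carbon on C2, and C2 also carries an acetyl group. C2 is double-bonded to C1, C1 is joined to C8, and C8 is joined to N9. You see two formal charges here: a negative one on C8 and a positive one on N9, which carries a methyl group and is double-bonded to the methylene carbon C6. Now the right side. The formal charges are gone, C6 is a methyl carbon on N9, and C3 is a methylene carbon. Read the drawing bond by bond: C3-C2 rises to a double bond, C2-C1 drops to a single bond, C1-C8 rises to a double bond, and N9-C6 drops to a single bond. What stays as drawn? The acetyl group on C2 and the methyl group on N9 are the same on both sides. As drawn, from left to right, this step is a [1,6] shift of hydrogen from a methyl group, cis to the dipole on the far carbon of the vinyl group, to the methylene end of a vinyl azomethine ylide, giving an N-methyl-1-aminodiene.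

You need two conventions for the walk along the path. The level is B3LYP-D3(BJ)/def2-SVP in the gas phase, the energies are given in electronic energy and a barrier is counted from the minimum at the reactant end of the path, unless something else is named. Charges are IAO charges and bond orders are Wiberg bond orders in the IAO basis. The path has a single stage.

Put your eye on H3 and on its two carbons, C3 and C6. The point at 4% of the stretch of the path in which the bonds change has an electronic energy at B3LYP-D3(BJ)/def2-SVP in the gas phase of 1.4 kcal/mol above the minimum at the reactant end of the path, with 1.92 Å for H3-C6 (bond order 0.10), 1.13 Å for H3-C3 (0.85).

Where does the transition state lie? The transition state lies at 43% of the stretch of the path in which the bonds change.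

And how high does it stand? The climb comes out as a barrier of 4.8 kcal/mol in electronic energy above the minimum at the reactant end of the path at B3LYP-D3(BJ)/def2-SVP in the gas phase. Beside it, the calculation gives a barrier of 6.8 kcal/mol in electronic energy above the minimum at the reactant end of the path at ωB97M-V/def2-TZVP//B3LYP-D3(BJ)/def2-SVP in the gas phase.

Is this transition state early or late? Early or late is judged here by the bond orders: on average the two forming and breaking bonds have come 39% of their way at the transition state (early under 40%, late over 60%), which makes it early; the place on the way, in per cent of the stretch, is a second measure.

Go on past the transition state. Look again at H3-C6 and H3-C3. The point at 52% of the stretch of the path in which the bonds change has an electronic energy at B3LYP-D3(BJ)/def2-SVP in the gas phase of 3.2 kcal/mol above the minimum at the reactant end of the path, with 1.32 Å for H3-C6 (bond order 0.56), 1.42 Å for H3-C3 (0.38).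

From the point at 52% of that stretch the energy has 18.6 kcal/mol yet to fall to the minimum at the product end of the path. The calculation gives a reaction energy of -15.4 kcal/mol in electronic energy between the minima at the two ends of the path at B3LYP-D3(BJ)/def2-SVP in the gas phase.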